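`C[n:8]1[n:6][n:1][c:5](-c2ccc(-c3cccc([N+](=O)[O-])c3)o2)[n:2]1`

What does this step do to its atoms, and what barrier belongs to it? A methyl group sits on N8 of a five-membered ring, and C5 of the same ring carries a furan ring through a furan carbon next to the furan oxygen. The other carbon next to that oxygen bears a phenyl ring, and a nitro group stands meta to that link on the phenyl ring. The reaction as drawn is `C[n:8]1[n:6][n:1][c:5](-c2ccc(-c3cccc([N+](=O)[O-])c3)o2)[n:2]1>>C[N-:8][N+:2]#[C:5]c1ccc(-c2cccc([N+](=O)[O-])c2)o1.[N:6]#[N:1]`. As drawn, from left to right, this step is a loss of dinitrogen from a 2-substituted tetrazole to a nitrile imine. The five-membered ring holds four nitrogens and one carbon: C5 is bonded to N1 and N2, N8 to N6 and N2, and N6 to N1. Its only substituents are the methyl group and the furan ring. Two bonds break, C5-N1 and N8-N6, and the ring opens. N6 and N1 depart as dinitrogen, `[N:6]#[N:1]`, where N6-N1 is a triple bond. The other product, `C[N-:8][N+:2]#[C:5]c1ccc(-c2cccc([N+](=O)[O-])c2)o1`, holds C5, N2 and N8 in an open chain. In it C5 bears the furan ring and is triple-bonded to N2. N2 carries a formal positive charge and is bonded to N8. N8 carries a formal negative charge and the methyl group. As its zero a barrier has the reactant at its lowest located minimum; the structures are the gas-phase ones throughout, and a solvent model is laid on them in single-point calculations; barriers are told in electronic energy, at B3LYP-D3(BJ)/def2-SVP. From the gas phase to a conductor-like polarizable continuum model of toluene this step's barrier goes from 43.9 kcal/mol to 45.8 kcal/mol, and the shift is +1.9 kcal/mol. Among the steps counted for the class, 274 in all, the median of the shifts is +1.7 kcal/mol, and +0.6 kcal/mol to +2.0 kcal/mol is the span of eight in ten; this step belongs to those counted and lies within that span. Turning to a further step of this class, its barrier in the gas phase plus 1.7 kcal/mol stands for the one in the conductor-like model of toluene; the margin that goes with the estimate is 1.1 kcal/mol, the farthest that the span runs from its median; the margin speaks of the shift alone and leaves open whether the continuum model is right; more than half of the median shift is margin here (1.1 kcal/mol of 1.7 kcal/mol): the direction carries to a further step, the size much less so. This step's barrier by the rule is 43.9 kcal/mol plus 1.7 kcal/mol, which is 45.6 kcal/mol; computed in the conductor-like model of toluene, the barrier is 45.8 kcal/mol, and that leaves 0.2 kcal/mol, inside the margin; had nothing been added, 1.9 kcal/mol would lie between the two.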